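The starting molecule `[nH]1[n:8][c:6]([NH2:5])[cH:7][cH:1]1` is a five-membered ring of two adjacent nitrogen atoms and three carbon atoms. C6 carries an amino group outside the ring, whose nitrogen is N5 and one of whose hydrogens is H5. In the ring, C6 sits between N8 and C7. C7 bears one hydrogen and is joined on its other side to C1, which is bonded to the ring nitrogen that holds a hydrogen.

What must happen to reach `N1[N-:8][C+:6]([NH-:5])[CH2:7][CH+:1]1`? H5 leaves the amino nitrogen and ends on the ring carbon next to C6. In bonds, N5-H5 breaks and C7-H5 forms. C7 then carries two hydrogens, and the drawing places formal charges on N5, C6, N8 and C1.

Which atoms take part in the transfer at the saddle point? H5 travels from N5 to C7, and these two atoms are both bonded to C6. The reacting atoms N5, C6, C7 and H5 make up a four-membered ring there, while a bond that changes lies outside this ring.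

How high is the barrier for such a shift, and how does the number differ from one level to another? All geometries, the saddle point and the minima on both sides, come from one level, and the other levels are single points on them. The convention comes before any energy: barriers are counted from the minimum at the reactant end of the path; unless something else is named they are given in electronic energy, in the gas phase, at B3LYP-D3(BJ)/def2-SVP.

For the climb, on the geometries optimised at B3LYP-D3(BJ)/def2-SVP, the saddle point's and those of the minima on both sides, the barrier in electronic energy above the minimum at the reactant end of the path in the gas phase comes to 90.3 kcal/mol at B3LYP-D3(BJ)/def2-SVP, 90.4 kcal/mol at B3LYP/def2-SVP, 94.1 kcal/mol at M06-2X/def2-TZVP and 93.1 kcal/mol at ωB97M-V/def2-TZVP.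

What does each of the other levels do against the geometry's own? Beginning with its nearest relative by name, set against B3LYP-D3(BJ)/def2-SVP, B3LYP/def2-SVP//B3LYP-D3(BJ)/def2-SVP moves the barrier, counted from the minimum at the reactant end of the path, by 0.1 kcal/mol, which counts as about the same, both in electronic energy in the gas phase.

Turning to the next level, set against B3LYP-D3(BJ)/def2-SVP, M06-2X/def2-TZVP//B3LYP-D3(BJ)/def2-SVP raises the barrier, counted from the minimum at the reactant end of the path, by 3.8 kcal/mol, both in electronic energy in the gas phase.

For the remaining one, set against B3LYP-D3(BJ)/def2-SVP, ωB97M-V/def2-TZVP//B3LYP-D3(BJ)/def2-SVP raises the barrier, counted from the minimum at the reactant end of the path, by 2.8 kcal/mol, both in electronic energy in the gas phase.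

Where does the product end of the path lie? The geometry's own level yields a reaction energy in electronic energy between the minima at the two ends of the path at B3LYP-D3(BJ)/def2-SVP in the gas phase that comes to 36.5 kcal/mol.

The same question put to the other three levels brings a reaction energy in electronic energy between the minima at the two ends of the path at B3LYP/def2-SVP//B3LYP-D3(BJ)/def2-SVP in the gas phase that comes to 36.7 kcal/mol.

Next stands a reaction energy in electronic energy between the minima at the two ends of the path at M06-2X/def2-TZVP//B3LYP-D3(BJ)/def2-SVP in the gas phase that comes to 39.2 kcal/mol.

The calculation closes with a reaction energy in electronic energy between the minima at the two ends of the path at ωB97M-V/def2-TZVP//B3LYP-D3(BJ)/def2-SVP in the gas phase that comes to 39.0 kcal/mol.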